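Which bonds have to be made and broken between the labelled atoms? Read them off the reaction: `O=[N+]([O-])[C:6]1=[C:1](C(F)(F)F)[O:10][C:7](=[O:9])[C:8]1=[O:4]>>[O+:9]#[C-:7].O=[N+]([O-])[C:6]([C:1](C(F)(F)F)=[O:10])=[C:8]=[O:4]`. The step drawn here, read from left to right, is a loss of carbon monoxide from a furan-2,3-dione to an alpha-oxoketene.

Start with the reactant. What does its ring hold? Five atoms: C6, C1, O10, C7 and C8, with a double bond between C6 and C1. You will find the nitro group on C6 and the trifluoromethyl group on C1, while C7 and C8 each carry an oxygen outside the ring by a double bond, O9 on C7 and O4 on C8. Now the bonds. O10-C7 breaks and C7-C8 breaks: two bonds are lost, and both of them end at C7. What forms? No pair of atoms gets a bond it lacked in the reactant; the remaining changes are changes of order. C7 leaves with O9, and C7-O9, drawn double in the reactant, is drawn triple in the carbon monoxide, with a negative formal charge on C7 and a positive one on O9. In the open-chain product, O10-C1 rises to a double bond, C6-C1 drops to a single bond, and C8-C6 rises to a double bond.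

The structures are the gas-phase ones throughout, and a solvent model is laid on them in single-point calculations; each barrier stands above the reactant at its lowest located minimum; one level serves throughout, B3LYP-D3(BJ)/def2-SVP, and the energies are electronic. The barrier of this step is 24.2 kcal/mol in a conductor-like polarizable continuum model of acetonitrile, 25.3 kcal/mol in the SMD (solvation model based on density) continuum model of acetonitrile; the shift with the change of model is +1.1 kcal/mol. Taking the 368 counted steps of the class together, the same change of model shifts the barrier by +1.2 kcal/mol in the median, and by +0.9 kcal/mol to +1.5 kcal/mol in eight of ten; this step, itself counted, lies within that span. As for a further step of this class, the barrier in the SMD model of acetonitrile is estimated as the one in the conductor-like model of acetonitrile plus 1.2 kcal/mol; the margin on that is 0.3 kcal/mol (so far does the span reach from its median); the margin tells how well the one model's barrier can stand in for the other's, nothing on either model's accuracy. For the step at hand, 24.2 kcal/mol plus 1.2 kcal/mol gives 25.4 kcal/mol; computed in the SMD model of acetonitrile, the barrier is 25.3 kcal/mol; the gap, 0.1 kcal/mol, lies inside the margin; without the 1.2 kcal/mol of the rule the gap is 1.1 kcal/mol.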